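I begin with what the forecaster could see: the structures, the bonds that change, the level and the medium. It saw no number of the calculation. I read the structures the same way.

Here is the step as drawn: `O=c1o[cH:4][cH:3][cH:2][cH:8]1.FC(F)(F)c1cccc([CH:1]=[CH2:5])c1>>O=C1O[C@@H:4]2[CH:3]=[CH:2][C@H:8]1[C@@H:1](c1cccc(C(F)(F)F)c1)[CH2:5]2`. As drawn, from left to right, this step is a Diels-Alder reaction of a 2-pyrone with an alkene. Partner A is `O=c1[cH:8][cH:2][cH:3][cH:4]o1`, which bears C2, C3, C4 and C8, and partner B is `[CH2:5]=[CH:1]c1cccc(C(F)(F)F)c1`, which bears C1 and C5.

I read the labels. The ring of partner A holds one oxygen and five carbons. C8 sits next to the carbonyl carbon. C4 sits next to the ring oxygen. C2 and C3 lie between them. In partner B, C1 carries the aryl ring with its meta trifluoromethyl group, and C5 is the methylene end. Two bonds form: C8-C1 and C4-C5. That closes a new ring through C1, C5, C4, C3, C2 and C8. The carbonyl carbon and the ring oxygen remain as a bridge between C8 and C4. C1-C5 drops to a single bond. C2-C3 rises to a double bond. C8-C2 and C3-C4 each drop to a single bond.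

Now the forecast. The forecaster reasoned that the unsubstituted end C5 would be the more nucleophilic and more accessible end. It thought the aryl group on C1 would stabilize partial radical or cationic character there. It expected C8-C1 to trail for that reason. The forecaster argued that the ring oxygen at C4 and the carbonyl at C8 would push electron density unevenly over the two ring ends. It concluded that C4-C5 would be the shorter forming bond and C8-C1 the longer one. The forecaster guessed a separate length for each of them.

The forecaster reasoned that partner A would have to give up its delocalization on closing. It thought partner B would be only mildly activated. It expected the trifluoromethyl group to weaken the donating power of the alkene slightly. The forecaster inferred a free-energy barrier from these points, counted from the complex.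

The forecaster assumed that the forming bonds would still be long at the saddle point. It thought the ring carbons would not yet have pyramidalized. It concluded that the transition state would be early.

Now the calculation. The path runs in one stage. I go to the saddle point. The optimised structure has C8-C1 measuring 2.48 Å at the transition state. The forecast of 2.45 Å for C8-C1 was 0.03 Å too short, which counts as a hit. The other forming bond comes next, and the calculation has C4-C5 measuring 1.99 Å. The forecast of 2.15 Å for C4-C5 was 0.16 Å too long. Side by side, C8-C1 at the transition state, 2.48 Å, is longer than C4-C5, 1.99 Å. For scale, I look at C8-C1 measuring 1.58 Å at the product end of the path and C4-C5 measuring 1.54 Å.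

Lengths are one measure. I want a second one. By bond order is meant the Wiberg bond order in the IAO basis, by charge the IAO charge, at B3LYP-D3(BJ)/def2-SVP. In partner A I read C2-C3 with a bond order of 1.48 at the transition state, C8-C2 with a bond order of 1.40 and C3-C4 with a bond order of 1.29. In partner B I find C1-C5 with a bond order of 1.41. The forming bonds stand as C8-C1 with a bond order of 0.26 and C4-C5 with a bond order of 0.51.

How far along is each? C8-C1 has made 28% of its change in bond order. C4-C5 has made 52% of its change in bond order. At the transition state, C4-C5 is further along than C8-C1. On average the two forming bonds stand at 40% of their change in bond order at the transition state. The calculation adds a synchronicity of 0.71 at the transition state. The blind forecast that the transition state would be early holds: the saddle point is early.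

I now need energies. The level is ωB97M-V/def2-TZVP//B3LYP-D3(BJ)/def2-SVP in the gas phase and the energies are given in free energy (harmonic, 1 M), unless something else is named; a barrier is counted from the complex of the two partners. For the two ends of the path, I note a reaction energy of -14.7 kcal/mol in free energy (harmonic, 1 M) between the minima at the two ends of the path at ωB97M-V/def2-TZVP//B3LYP-D3(BJ)/def2-SVP in the gas phase.

Then the orbitals of the two partners. The gap from the HOMO of partner B to the LUMO of partner A at B3LYP-D3(BJ)/def2-SVP, 4.8 eV, is smaller than the gap from the HOMO of partner A to the LUMO of partner B at B3LYP-D3(BJ)/def2-SVP, 5.2 eV. And the charge at the saddle point? Partner B has given up 0.04 e of charge at the transition state, and partner A has taken up 0.04 e of charge at the transition state.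

Next, the cost of distortion. The electronic distortion energy of partner A at B3LYP-D3(BJ)/def2-SVP in the gas phase, 22.7 kcal/mol, is larger than that of partner B, 11.0 kcal/mol. Against that cost stands an electronic interaction energy of -20.5 kcal/mol between the two distorted partners at the transition state at B3LYP-D3(BJ)/def2-SVP in the gas phase. The 22.7 kcal/mol of electronic energy to distort partner A, the 11.0 kcal/mol of electronic energy to distort partner B and the electronic interaction energy of -20.5 kcal/mol between them add up to the barrier of 13.2 kcal/mol in electronic energy above the separated molecules at B3LYP-D3(BJ)/def2-SVP in the gas phase.

My last number is a 28.4 kcal/mol barrier in free energy (harmonic, 1 M) above the complex of the two partners at ωB97M-V/def2-TZVP//B3LYP-D3(BJ)/def2-SVP in the gas phase. The blind forecast of 27.0 kcal/mol for the barrier in free energy (harmonic, 1 M) above the complex of the two partners at ωB97M-V/def2-TZVP//B3LYP-D3(BJ)/def2-SVP in the gas phase was 1.4 kcal/mol too low, which counts as a hit.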